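Let us start with what the forecaster could see, and what not. It had the two drawn molecules, the list of bonds that change, the level and the medium, and nothing else of the calculation. So we put the same things on the board: partner A is `[CH2:2]=[C:5](C)/[CH:6]=[CH:9]/Cl`, which bears C2, C5, C6 and C9, and partner B is `[CH2:4]=[CH:3]C(=O)C(F)(F)F`, which bears C3 and C4. The whole reaction is `C[C:5](=[CH2:2])/[CH:6]=[CH:9]/Cl.O=C(C(F)(F)F)[CH:3]=[CH2:4]>>C[C:5]1=[CH:6][C@H:9](Cl)[C@@H:3](C(=O)C(F)(F)F)[CH2:4][CH2:2]1`.

We read the drawing. In partner A a methyl group sits on C5, the methylene end is C2, and a chlorine sits on the other end, C9. In partner B the trifluoroacetyl group sits on C3, and C4 is the free methylene end. C2-C4 forms and C9-C3 forms. In the drawn product the chlorine on C9 and the trifluoroacetyl group on C3 are neighbours on a ring of six carbon atoms.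

Now the forecaster's reasoning. The forecaster reasoned that the methyl group on C5 pushes electron density toward C2, and that C2 would therefore be the nucleophilic end of partner A. It thought that C4 should be the electrophilic site of partner B. From that polarisation the forecaster expected an uneven saddle point, with C2-C4 closer to a bond than C9-C3. It expected the chlorine on C9 to make C9-C3 reluctant, so its guess for that distance would sit on the long side of what it pictured for a lagging bond. On the barrier, the forecaster argued that the trifluoroacetyl group should pull down the acceptor orbital of partner B, and that this would keep the climb in check for an uncatalysed addition. On the look of the saddle point, the forecaster judged that the slower bond would still be reactant-like, and it guessed early.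

We turn to the optimised structure, where the reacting atoms form a ring of six atoms in the exo arrangement, with the carbonyl of the trifluoroacetyl group s-cis to the C3-C4 double bond. We begin with the methylene ends, and the saddle point has C2-C4 at 2.00 Å at the transition state. For this contact, the forecast of 2.10 Å for C2-C4 was 0.10 Å too long, which counts as a hit. At the substituted ends we find C9-C3 at 2.76 Å. The forecast of 2.65 Å for C9-C3 was 0.11 Å too short, which counts as a hit. Both distances end alike in the ring, with C2-C4 at 1.53 Å at the product end of the path and C9-C3 at 1.53 Å.

How far have the bonds come? A word on terms: by bond order is meant the Wiberg bond order in the IAO basis, by charge the IAO charge, at B3LYP-D3(BJ)/def2-SVP. In these terms C2-C4 stands at 49% of its change in bond order at the transition state, and C9-C3 stands at 15% of its change in bond order. The motion across the saddle point has a single imaginary frequency of 464i cm-1, and in it C2-C4 makes up 93% of the stretching of the two forming bonds in the imaginary mode. Averaging over the pair, on average the two forming bonds stand at 32% of their change in bond order at the transition state. As to where on the path the saddle point lies, the blind forecast that the transition state would be early holds: the transition state is early.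

What passes between the partners? The computed frontier orbitals show a gap of 3.7 eV from the HOMO of partner A to the LUMO of partner B at B3LYP-D3(BJ)/def2-SVP, and the gap from the HOMO of partner B to the LUMO of partner A at B3LYP-D3(BJ)/def2-SVP, 6.9 eV, is larger than the gap from the HOMO of partner A to the LUMO of partner B at B3LYP-D3(BJ)/def2-SVP, 3.7 eV. In charge, partner A has given up 0.21 e of charge at the transition state.

Only now do we need energies, and the convention comes with them: the level is ωB97M-V/def2-TZVP//B3LYP-D3(BJ)/def2-SVP in the gas phase and the energies are given in electronic energy with zero-point energy, unless something else is named; a barrier is counted from the separated molecules. We split the climb into its parts. Bending the partners costs 14.4 kcal/mol of electronic energy to distort partner A into its transition-state shape at B3LYP-D3(BJ)/def2-SVP in the gas phase. The other partner takes 11.5 kcal/mol of electronic energy to distort partner B into its transition-state shape at B3LYP-D3(BJ)/def2-SVP in the gas phase. Against these stands an electronic interaction energy of -20.4 kcal/mol between the two distorted partners at the transition state at B3LYP-D3(BJ)/def2-SVP in the gas phase. At the geometry level the calculation has a barrier in electronic energy above the separated molecules at B3LYP-D3(BJ)/def2-SVP in the gas phase that comes to 5.4 kcal/mol. On the far side of the saddle point lies a reaction energy of -42.3 kcal/mol in electronic energy with zero-point energy between the separate, relaxed molecules of the two sides at ωB97M-V/def2-TZVP//B3LYP-D3(BJ)/def2-SVP in the gas phase. The number we came for is a barrier in electronic energy with zero-point energy above the separated molecules at ωB97M-V/def2-TZVP//B3LYP-D3(BJ)/def2-SVP in the gas phase that comes to 15.7 kcal/mol. Set against that, the blind forecast of 22.0 kcal/mol for the barrier in electronic energy with zero-point energy above the separated molecules at ωB97M-V/def2-TZVP//B3LYP-D3(BJ)/def2-SVP in the gas phase was 6.3 kcal/mol too high.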